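`C[CH:3]=[N+:9]=[N-:6].C[C:5]([N+](=O)[O-])=[CH2:4]`

Two bonds have to be made here: C3-C5 forms and N6-C4 forms. No bond of the drawn structures is broken outright. The partners are `C[CH:3]=[N+:9]=[N-:6]` and `C[C:5]([N+](=O)[O-])=[CH2:4]`, and what they give is `C[C@@H:3]1[N:9]=[N:6][CH2:4][C@@:5]1(C)[N+](=O)[O-]`.

What happens to the bonds that lie between the new ones? In the three-atom partner, C3-N9 drops to a single bond. In the alkene, C5-C4 drops to a single bond. C5 carries a methyl group and the nitro group, C4 is a methylene end, and C3 carries a methyl group and one hydrogen.

What shape does the saddle point take? C3, N9 and N6 come from one molecule, C4 and C5 from the other, so at the transition state the reacting atoms form a ring of five atoms.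

Where do the geometries come from? The saddle point and the minima on both sides of it were optimised once, and each further level is a single point on those structures. As a convention for the energies, the level is B3LYP-D3(BJ)/def2-SVP in the gas phase and the energies are given in electronic energy, unless something else is named; a barrier is counted from the separated molecules.

How high is the barrier at each of these levels, and how does the number differ from one to the next? With the levels taken one after another, the barrier in electronic energy above the separated molecules in the gas phase, always with the saddle point and the minima on both sides as optimised at B3LYP-D3(BJ)/def2-SVP, comes to 6.1 kcal/mol at B3LYP-D3(BJ)/def2-SVP, 9.9 kcal/mol at ωB97M-V/def2-TZVP and 12.0 kcal/mol at ωB97X-D/def2-TZVP.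

What does the step release? At the geometry's own level the calculation finds a reaction energy of -34.5 kcal/mol in electronic energy between the separate, relaxed molecules of the two sides at B3LYP-D3(BJ)/def2-SVP in the gas phase. The next level yields a reaction energy of -40.4 kcal/mol in electronic energy between the separate, relaxed molecules of the two sides at ωB97M-V/def2-TZVP//B3LYP-D3(BJ)/def2-SVP in the gas phase. For the remaining level the value is a reaction energy of -37.5 kcal/mol in electronic energy between the separate, relaxed molecules of the two sides at ωB97X-D/def2-TZVP//B3LYP-D3(BJ)/def2-SVP in the gas phase.

What are the shifts of the barrier against the geometry's own level? For one of the single-point levels, going from B3LYP-D3(BJ)/def2-SVP to ωB97M-V/def2-TZVP//B3LYP-D3(BJ)/def2-SVP, in electronic energy in the gas phase, raises the barrier, counted from the separated molecules, by 3.7 kcal/mol. For the other, going from B3LYP-D3(BJ)/def2-SVP to ωB97X-D/def2-TZVP//B3LYP-D3(BJ)/def2-SVP, in electronic energy in the gas phase, raises the barrier, counted from the separated molecules, by 5.9 kcal/mol.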